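The two partners are hydroxide, `[OH-:1]`, and an epoxide, `COC[C@H]1[CH2:6][O:8]1`. Hydroxide carries its formal negative charge on O1. The epoxide is a ring of three atoms: the oxygen O8, the methylene carbon C6, and a stereocentre that bears a methoxymethyl group. C6 has two hydrogens and no carbon substituent other than its ring neighbour.

With labels the reaction is `[OH-:1].COC[C@H]1[CH2:6][O:8]1>>COC[C@@H]([CH2:6][OH:1])[O-:8]`. Two bonds change. O1-C6 forms, and C6-O8 breaks. The ring is thereby opened, the formal charge passes from O1 to O8, and the product `COC[C@H]([O-:8])[CH2:6][OH:1]` is an alkoxide with a new hydroxymethyl group next to the charged oxygen. The bond from the stereocentre to O8 stays as drawn.

Several things are open. Does the path run through one stage or through several? Where along the bond changes does the transition state lie? How high is the barrier? And where does each of the two bonds reach the midpoint of its change?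

Two conventions come before any answer. On energies, unless something else is named, an energy here is an electronic energy at B3LYP-D3(BJ)/ma-def2-SVP (with p functions on hydrogen) in a conductor-like polarizable continuum model of methanol, and a barrier is counted from the complex of the two partners; the geometries were optimised in that medium too. On the electronic measures, the bond orders are of Wiberg's kind, in the IAO basis and the charges are IAO charges.

The shape of the path is the opening question, and the calculation finds that the path has a single stage. There is then one saddle point to locate and no intermediate to describe.

Where does that saddle point stand? On the scale of the bond changes, the transition state lies at 41% of the stretch of the path in which the bonds change. Judged by how far the bond changes have come, the transition state is early.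

What does the molecule look like at this place? The things to inspect are the distance from the incoming oxygen to the methylene carbon and the state of the ring bond on the other side of that carbon. In the computed structure, 41% into the stretch of the path in which the bonds change, the electronic energy at B3LYP-D3(BJ)/ma-def2-SVP (with p functions on hydrogen) in a conductor-like polarizable continuum model of methanol stands at 15.0 kcal/mol above the complex of the two partners; O1-C6 is 2.17 Å long (bond order 0.29), C6-O8 is 1.79 Å long (0.58).

How high is the climb? The geometry's own level gives a barrier in electronic energy above the complex of the two partners at B3LYP-D3(BJ)/ma-def2-SVP (with p functions on hydrogen) in a conductor-like polarizable continuum model of methanol that comes to 15.0 kcal/mol. A single-point energy on the same structures yields a barrier in electronic energy above the complex of the two partners at ωB97M-V/def2-TZVP//B3LYP-D3(BJ)/ma-def2-SVP (with p functions on hydrogen) in a conductor-like polarizable continuum model of methanol that comes to 14.8 kcal/mol.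

Where does each bond pass the midpoint of its change? For the ring bond, C6-O8 is half changed at 48% of the stretch of the path in which the bonds change. For the new bond to hydroxide, O1-C6 is half changed at 57% of that stretch.

The product end of the path remains. There the same two distances are worth a look again, along with the energy relative to the starting complex. Close to the end of the stretch, 96% into the stretch of the path in which the bonds change, the electronic energy at B3LYP-D3(BJ)/ma-def2-SVP (with p functions on hydrogen) in a conductor-like polarizable continuum model of methanol stands at 13.2 kcal/mol below the complex of the two partners; O1-C6 is 1.58 Å long (bond order 0.86), C6-O8 is 2.25 Å long (0.11).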